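`COC[C:1]1=[CH:8][C:5](=O)[C@H:2]1F`

Which number is "the barrier" of the step below, given that one saddle point can be quoted as several correct numbers? The reactant is a four-membered ring of C1, C8, C5 and C2. C2 carries the fluorine and one hydrogen and is bonded to the carbonyl carbon C5. C1 carries the methoxymethyl group and is joined by the ring double bond to C8, which carries one hydrogen. The step as drawn is `COC[C:1]1=[CH:8][C:5](=O)[C@H:2]1F>>COC/[C:1]([CH:8]=[C:5]=O)=[CH:2]/F`. The step drawn here, read from left to right, is an electrocyclic ring opening of a cyclobutenone to a vinylketene. C5-C2 breaks, which opens the ring. C5-C8 rises to a double bond, C1-C2 rises to a double bond, and C8-C1 drops to a single bond.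

How high does the saddle point of this step stand above the reactant? Where does that barrier go on adding zero-point energy, on passing to enthalpy, and on passing to free energy? What do the treatment of the low modes and the standard state do to it?

For a common footing, energies are given in electronic energy at ωB97M-V/def2-TZVP//B3LYP-D3(BJ)/def2-SVP in the gas phase, unless something else is named, and a barrier is counted from the reactant at its lowest located minimum. The bare electronic energy is the starting point, and here the calculation finds a 36.6 kcal/mol barrier in electronic energy above the reactant at its lowest located minimum at ωB97M-V/def2-TZVP//B3LYP-D3(BJ)/def2-SVP in the gas phase.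

Zero-point energy is the vibrational energy that a molecule retains even at absolute zero. With this term included, the ring opening has a 34.6 kcal/mol barrier in electronic energy with zero-point energy above the reactant at its lowest located minimum at ωB97M-V/def2-TZVP//B3LYP-D3(BJ)/def2-SVP in the gas phase. Taken as a shift, going from electronic energy to electronic energy with zero-point energy at B3LYP-D3(BJ)/def2-SVP in the gas phase lowers the barrier, counted from the reactant at its lowest located minimum, by 2.0 kcal/mol.

Enthalpy is the next kind, and the step has a 34.7 kcal/mol barrier in enthalpy above the reactant at its lowest located minimum at ωB97M-V/def2-TZVP//B3LYP-D3(BJ)/def2-SVP in the gas phase. Seen as a shift, going from electronic energy to enthalpy at B3LYP-D3(BJ)/def2-SVP in the gas phase lowers the barrier, counted from the reactant at its lowest located minimum, by 1.9 kcal/mol.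

Free energy comes next, in the harmonic treatment, with a 34.5 kcal/mol barrier in free energy (harmonic, 1 atm) above the reactant at its lowest located minimum at ωB97M-V/def2-TZVP//B3LYP-D3(BJ)/def2-SVP in the gas phase. Going from electronic energy to free energy (harmonic, 1 atm) at B3LYP-D3(BJ)/def2-SVP in the gas phase lowers the barrier, counted from the reactant at its lowest located minimum, by 2.1 kcal/mol. With the standard state changed, the harmonic treatment gives a 34.5 kcal/mol barrier in free energy (harmonic, 1 M) above the reactant at its lowest located minimum at ωB97M-V/def2-TZVP//B3LYP-D3(BJ)/def2-SVP in the gas phase. For the low modes after Grimme, the step has a 34.5 kcal/mol barrier in free energy (low modes after Grimme, 1 atm) above the reactant at its lowest located minimum at ωB97M-V/def2-TZVP//B3LYP-D3(BJ)/def2-SVP in the gas phase. The same treatment at the other standard state gives a 34.5 kcal/mol barrier in free energy (low modes after Grimme, 1 M) above the reactant at its lowest located minimum at ωB97M-V/def2-TZVP//B3LYP-D3(BJ)/def2-SVP in the gas phase.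

Where does the step lead? The step shows a reaction energy in electronic energy between the minima at the two ends of the path at B3LYP-D3(BJ)/def2-SVP in the gas phase that comes to -5.3 kcal/mol. It also shows a reaction energy in electronic energy between the minima at the two ends of the path at ωB97M-V/def2-TZVP//B3LYP-D3(BJ)/def2-SVP in the gas phase that comes to -2.3 kcal/mol.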